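Bonds to make and break in `CS[C:1]1=[C:11](C)[C@@H:2]2[CH:4]=[C:9](C)[C@H:10]1[O:8][C:7]2=O>>CS[c:1]1[cH:10][c:9](C)[cH:4][cH:2][c:11]1C.O=[C:7]=[O:8]`: C2-C7 and C10-O8 break, and the drawing has none that forms. As drawn, from left to right, this step is a retro-Diels-Alder loss of carbon dioxide from the bicyclic adduct of a 2-pyrone and an alkyne. The reactant is built on a six-membered carbocycle of C1, C11, C2, C4, C9 and C10, with C1-C11 and C4-C9 drawn double. C2 and C10 are its two bridgeheads, and each bears one hydrogen. A lactone bridge spans them: C2 carries the carbonyl carbon C7, C10 carries the ring oxygen O8, and O8 is joined to C7. In the carbocycle, C2 has C4 and C11 as neighbours, and C10 has C9 and C1. The substituents stand next to the bridgeheads: C1 bears the methylthio group, C11 and C9 bear a methyl group each, and C4 bears a hydrogen. There are two products. Carbon dioxide holds C7, its carbonyl oxygen and O8, and O8-C7 rises to a double bond. The other product has a benzene ring on the six carbons of the carbocycle, and C2 and C10 are now ring carbons that bear one hydrogen each. B3LYP-D3(BJ)/def2-SVP, gas phase, for energies, geometries and harmonic frequencies alike; in this class one molecule passes through the saddle point, and both barriers count from the reactant at its lowest located minimum. The energy that vibrations keep at absolute zero, the zero-point energy, differs between starting point and saddle point: that difference is added to the electronic barrier. In electronic energy the barrier is 16.8 kcal/mol, with zero-point energy 14.8 kcal/mol: this step's correction comes to -2.0 kcal/mol. The class is counted over 356 steps: their median correction is -1.7 kcal/mol, and four in five of them fall between -1.9 kcal/mol and -1.5 kcal/mol; the step told here lies under that range. For a further step of the class: its electronic barrier less 1.7 kcal/mol, margin 0.2 kcal/mol: enough in at least four of five counted steps. Here: 16.8 kcal/mol less 1.7 kcal/mol leaves 15.1 kcal/mol, against 14.8 kcal/mol computed: 0.3 kcal/mol apart, outside the margin.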